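Student: If the trifluoromethoxy group on this alkyne is swapped for a trifluoromethyl group, what happens to the barrier of its cycloaddition with the diazo compound?

Tutor: Let us begin with the drawings. One reaction is `c1ccc([CH:6]=[N+:4]=[N-:1])cc1.FC(F)(F)OC[C:8]#[CH:7]>>FC(F)(F)OC[C:8]1=[CH:7][N:1]=[N:4][C@@H:6]1c1ccccc1`, and the other is `c1ccc([CH:6]=[N+:4]=[N-:1])cc1.FC(F)(F)C[C:8]#[CH:7]>>FC(F)(F)C[C:8]1=[CH:7][N:1]=[N:4][C@@H:6]1c1ccccc1`. In both, the diazo carbon C6 carries a phenyl ring and a hydrogen, and N4 links it to the end nitrogen N1. On the alkyne, C7 is the terminal carbon and C8 the internal one. Two bonds form, C6-C8 and N1-C7, and a ring of five atoms closes.

Neither group sits on a reacting atom. C8 carries a methylene, and the changed group hangs on that methylene. In the trifluoromethoxy member, an oxygen stands between the methylene and the carbon with three fluorines. In the trifluoromethyl member, the methylene is bonded to that carbon directly.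

From the structures alone, the forecaster reasoned that the diazo compound was a nucleophilic dipole. It reasoned that a more electron-poor alkyne would react faster. Both groups were expected to act only by induction through the methylene. The forecaster thought the fluorines of the trifluoromethyl group would pull slightly harder from their nearer position. It expected the two alkynes to be electronically close, with a slight edge in reactivity for the trifluoromethyl member. It concluded that the two barriers should be about the same.

Unless the sentence names something else, read every energy as electronic energy at ωB97M-V/def2-TZVP on geometries from B3LYP-D3(BJ)/def2-SVP in the gas phase and every barrier as measured from the separated molecules. The blind forecast that the two barriers would come out about the same does not hold: the barrier in electronic energy above the separated molecules at ωB97M-V/def2-TZVP//B3LYP-D3(BJ)/def2-SVP in the gas phase for the trifluoromethoxy member, 12.2 kcal/mol, is lower than that for the trifluoromethyl member, 14.7 kcal/mol. On the size of the difference, the blind forecast of 0.5 kcal/mol for the gap between the two barriers in electronic energy above the separated molecules at ωB97M-V/def2-TZVP//B3LYP-D3(BJ)/def2-SVP in the gas phase came out 2.0 kcal/mol too small. Read from one member to the other, the barrier in electronic energy above the separated molecules at ωB97M-V/def2-TZVP//B3LYP-D3(BJ)/def2-SVP in the gas phase of the trifluoromethyl member lies 2.5 kcal/mol above that of the trifluoromethoxy member.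

Now look at each transition state in turn. By bond order is meant the Wiberg bond order in the IAO basis, by charge the IAO charge, at B3LYP-D3(BJ)/def2-SVP. The bond to ask about at the start is C6-C8, at the carbon beside the methylene that carries the change. Then comes N1-C7, at the terminal carbon C7. For those two bonds and their four end atoms, the two members are about the same in the share of its change in bond order that C6-C8 has made, the share of its change in bond order that N1-C7 has made, the charge on C6, the charge on N1, the charge on C8 and the charge on C7, all at the transition state. In the trifluoromethyl member, C6-C8 and N1-C7 are about equally far along at the transition state of the trifluoromethyl member. Along the path, the transition state is early in both members.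

Each path ends at its five-membered ring, `FC(F)(F)OCC1=CN=N[C@@H]1c1ccccc1` or `FC(F)(F)CC1=CN=N[C@@H]1c1ccccc1`, and the reaction energy in electronic energy between the separate, relaxed molecules of the two sides at ωB97M-V/def2-TZVP//B3LYP-D3(BJ)/def2-SVP in the gas phase for the trifluoromethoxy member, -55.6 kcal/mol, and that for the trifluoromethyl member, -54.7 kcal/mol, are about the same. Finally, set beside the barriers you have just seen, the barrier in electronic energy above the separated molecules at B3LYP-D3(BJ)/def2-SVP in the gas phase for the trifluoromethoxy member, 7.9 kcal/mol, is lower than that for the trifluoromethyl member, 10.1 kcal/mol.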